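`C[N+:1](C)(C)[N-:5][C:4](=[O:7])[CH2:2]C1OCCO1`

Look at the groups around the reacting atoms, and you find three methyl groups on the positively charged N1, with the negatively charged N5 bonded directly to it: `C[N+:1](C)(C)[N-:5][C:4](=[O:7])[CH2:2]C1OCCO1>>C[N:1](C)C.C1COC([CH2:2][N:5]=[C:4]=[O:7])O1`. The step drawn here, read from left to right, is a Curtius-type rearrangement of an N-acyl aminimide, the carbon group passing from the acyl carbon to nitrogen as the tertiary amine leaves. What does N5 carry besides N1? It bears the acyl carbon C4, which has a double bond to O7 and a single bond to the methylene carbon C2. And what stands on C2? You find a five-membered ring attached there through its carbon between two oxygens, a dioxolane, with two further methylene carbons completing the ring. Which bonds change? C2-C4 breaks and C2-N5 forms. N5-N1 breaks as well, and N1 leaves with its three methyl groups as neutral trimethylamine, `CN(C)C`. What is new in the other product, `[O:7]=[C:4]=[N:5][CH2:2]C1OCCO1`? It is an isocyanate, in which C4-N5 rises to a double bond. N5 now bears C2 and C4 and has lost its negative charge, while C4 has double bonds to N5 and O7. On geometries from B3LYP-D3(BJ)/def2-SVP throughout: electronic energies in the gas phase, with barriers from the reactant at its lowest located minimum. This step's barrier reads 34.6 kcal/mol at B3LYP/def2-SVP and 35.6 kcal/mol at B3LYP-D3(BJ)/def2-SVP, a move by +1.0 kcal/mol. The moves of 33 steps computed alike in its class have the median +1.9 kcal/mol; between +1.3 kcal/mol and +2.1 kcal/mol fall eight of ten moves: this step lies under the lower end of that span. Take what B3LYP/def2-SVP gives for the barrier of a next step computed alike, add the class's median, and the result estimates the B3LYP-D3(BJ)/def2-SVP barrier within an allowance of 0.6 kcal/mol: it held in eight of ten or more of these steps. By themselves this step's two barriers differ by 1.0 kcal/mol; adding the median gives 36.5 kcal/mol and leaves 0.9 kcal/mol: outside the allowance. The 33 steps counted include this step.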